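Bonds to make in `Clc1ccc([CH:2]=[N+:7]=[N-:5])cc1.COC(=O)OC[C:3]#[CH:9]>>COC(=O)OC[C:3]1=[CH:9][C@@H:2](c2ccc(Cl)cc2)[N:7]=[N:5]1`: C2-C9 and N5-C3, and none to break outright. C2-N7 is double in the diazo compound `[N-:5]=[N+:7]=[CH:2]c1ccc(Cl)cc1` and single in the ring. C9-C3 is triple in the alkyne `C#CCOC(=O)OC` and double in the ring. N5-N7 is drawn double on both sides.

Reading the left side: C2 carries one hydrogen and the chlorophenyl group, and is joined to N7, which is joined to the terminal N5. C9 is the terminal alkyne carbon with its hydrogen; C3 is the inner alkyne carbon and holds the methylene that leads through oxygen to the methyl carbonate group. On the right, C2, N7, N5, C3 and C9 are closed into a ring of five atoms, with C2 now a stereocentre holding the chlorophenyl group and C3 holding the carbonate side chain. Walking round the ring once to check: C3 to C9, C9 to C2, C2 to N7, N7 to N5, N5 back to C3. So the carbon end of the diazo unit pairs with the terminal alkyne carbon, and the terminal nitrogen pairs with the inner alkyne carbon. N7 sits between C2 and N5 on both sides of the arrow, and the carbonate side chain and the chlorophenyl group stay outside the list of bonds to make.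

The step drawn here, read from left to right, is a 1,3-dipolar cycloaddition of a diazo compound to an alkyne.

Two things to pin down from here on are the height of the climb and the place of the transition state. For all of it, unless the sentence names something else, read every energy as electronic energy at B3LYP-D3(BJ)/def2-SVP in the gas phase and every barrier as measured from the complex of the two partners. Also, by bond order is meant the Wiberg bond order in the IAO basis.

Two distances to watch are C2-C9 and N5-C3: the point at 2% of the stretch of the path in which the bonds change has an electronic energy at B3LYP-D3(BJ)/def2-SVP in the gas phase of 12.3 kcal/mol above the complex of the two partners, with 2.58 Å for C2-C9 (bond order 0.07), 2.62 Å for N5-C3 (0.05).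

Where does the transition state lie? The transition state is reached at 31% of the stretch of the path in which the bonds change.

How high is it? The climb comes out as a barrier of 19.2 kcal/mol at B3LYP-D3(BJ)/def2-SVP in the gas phase, in electronic energy, above the complex of the two partners. Beside it stands a barrier of 19.8 kcal/mol at ωB97M-V/def2-TZVP//B3LYP-D3(BJ)/def2-SVP in the gas phase, in electronic energy, above the complex of the two partners. The path runs in one stage.

How far have the two forming bonds come at the transition state? At the transition state the two forming bonds stand, on average, at 26% of their change in bond order; under 40% counts as early and over 60% as late, so it is early; the per cent of the stretch measures something else, the place on the way.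

Back to the two distances C2-C9 and N5-C3: the point at 52% of the stretch of the path in which the bonds change has an electronic energy at B3LYP-D3(BJ)/def2-SVP in the gas phase of 11.7 kcal/mol above the complex of the two partners, with 1.94 Å for C2-C9 (bond order 0.64), 2.13 Å for N5-C3 (0.50). At 52% of that stretch the path is not yet at its end: the energy there lies 55.6 kcal/mol above the minimum at the product end of the path. The calculation gives a -43.9 kcal/mol reaction energy at B3LYP-D3(BJ)/def2-SVP in the gas phase, in electronic energy, between the minima at the two ends of the path.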